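Student: How high is the barrier for `O=C1N[C@@H:6](C(=C(C)N1C)C(OCC(C)C)=O)c1ccco1.c1cccc2c1C([N:1](C2=O)[O:8])=O>>C1(=O)N[C:6](C(=C(C)N1C)C(OCC(C)C)=O)c1occc1.c1c2C([N:1](C(c2ccc1)=O)[OH:8])=O`, and how long are the changing bonds at its transition state?

Tutor: The forecaster reasoned that the oxygen radical of the phthalimide oxyl would pull H6 off C6. It reasoned that the C6-H6 bond would be unusually weak. The radical left at C6 should spread into the furan ring and into the ring alkene conjugated with the ester group. The lone pair on the neighbouring urea nitrogen should stabilise it further. The forecaster judged that the new H6-O8 bond would be fairly strong. It expected the step to release energy overall.

The electrophilic oxygen should also suit this site, and charge transfer from the substrate to the radical should bring the barrier down. Against this, the conjugation should demand some reorganisation, and a transfer between heavy atoms should carry an intrinsic barrier of its own. Loss of zero-point energy in the stretching mode should lower the barrier, while some stiffening of the two partners should raise it. The forecaster concluded with a single figure for the free energy barrier.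

The forecaster reasoned that a step releasing energy should have a somewhat early transition state. The breaking C6-H6 bond should be stretched there, and the forming H6-O8 bond should be slightly longer than it.

Now look at the drawing again. In the substrate C6 carries H6, the furan ring and the ring nitrogen, and in the oxyl O8 sits on N1.

The drawing shows a hydrogen atom transfer to the phthalimide N-oxyl radical.

Both geometries and energies were taken from a neural network potential, OrbMol v2. The potential was trained to match ωB97M-V with def2-TZVPD. Each electronic energy carries a correction from a small network taught on related steps at the potential's target DFT level.

The scale is gas-phase free energy (1 atm, 298 K, Grimme's treatment of low modes), from the complex of the two partners.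

Energies come next. Across the step the calculation gives an energy of reaction of -11.6 kcal/mol between the path's two minima, where the products remain together as one complex. For the climb it gives a 13.3 kcal/mol barrier, and the blind forecast of 9.0 kcal/mol for the barrier lies 4.3 kcal/mol under the calculated value. Just one starting conformer and arrangement of the partners was followed.

Now for the lengths, beginning with the oxyl itself. Its N1-O8 bond appears with N1-O8 of length 1.25 Å at the reactant end of the path, N1-O8 measuring 1.31 Å in the transition state and N1-O8 measuring 1.36 Å at the product end.

C6-H6 breaks in this step. The substrate has a C6-H6 distance of 1.09 Å at the reactant end, and the transition state has a C6-H6 length of 1.24 Å at the saddle. The guess of 1.25 Å for C6-H6 is 0.01 Å longer than the calculated value.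

H6-O8 forms in the same step. The product has an H6-O8 distance of 0.98 Å at the end of the path, and the transition state has H6-O8 measuring 1.35 Å in the transition state. The guess of 1.30 Å for H6-O8 is 0.05 Å shorter than the calculated value. Not drawn is a hydrogen bond at the end, from the former H6 to an ester oxygen. Thermal terms stem from the uncorrected potential.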